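Which bonds have to be made and broken in the step `C[N-:8][N+:1]#[C:3]C(F)(F)F.C[C:7]#[C:5]Br>>C[n:8]1[n:1][c:3](C(F)(F)F)[c:5](Br)[c:7]1C`, and what does the calculation give for its barrier?

The step drawn here, read from left to right, is a 1,3-dipolar cycloaddition of a nitrile imine to an alkyne.

Two new bonds have to be made, C3-C5 and N8-C7. As drawn, no bond is broken outright and every atom of the two reactants reappears in the product. The two triple bonds, C3-N1 and C5-C7, each drop to a double bond in a localised drawing of the product.

The nitrile imine `C[N-:8][N+:1]#[C:3]C(F)(F)F` is an open chain running from C3 through N1 to N8. N8 bears a methyl group and the formal negative charge. N1, in the middle of the chain, bears the formal positive charge; it is joined to N8 by a single bond and to C3 by the triple bond, and it carries no substituent. C3 bears the trifluoromethyl group.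

The alkyne `C[C:7]#[C:5]Br` has a bromine atom on C5 and a methyl group on C7, and neither alkyne carbon bears a hydrogen. The pairing of the ends is fixed by the labels: C3, with its trifluoromethyl group, bonds to C5, with its bromine, and N8, with its methyl group, bonds to C7, with its methyl group. N1 gains no new partner.

The product `C[c:7]1[c:5](Br)[c:3](C(F)(F)F)[n:1][n:8]1C` is a neutral five-membered ring of N8, N1, C3, C5 and C7, closed by the two new bonds, with no formal charge left on any atom and with each substituent still on its original atom.

Geometries from B3LYP-D3(BJ)/def2-SVP; on them electronic energies in the gas phase, barriers from the separated molecules.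

13.6 kcal/mol at B3LYP/def2-SVP, 6.4 kcal/mol at B3LYP-D3(BJ)/def2-SVP: this step's barrier moves by -7.2 kcal/mol between the two.

The class's own record, 103 steps computed alike: a median move of -5.8 kcal/mol, eight of ten from -7.5 kcal/mol to -4.8 kcal/mol: this step lies inside that span.

The barrier at B3LYP/def2-SVP with the class's median added came within 1.7 kcal/mol of the barrier at B3LYP-D3(BJ)/def2-SVP in eight of ten or more of these steps: allow for as much on a next step of the class.

On this step itself 13.6 kcal/mol with the median added gives 7.8 kcal/mol, 1.4 kcal/mol from the 6.4 kcal/mol at B3LYP-D3(BJ)/def2-SVP: within that allowance.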